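What sits on the reacting atoms of `CCO[C@@H:5]1[CH:1]=[CH:7][S:9]1>>CCO/[CH:5]=[CH:1]/[CH:7]=[S:9]`?

As drawn, from left to right, this step is a four-electron ring opening of a 2H-thiete.

The reactant is a four-membered ring of one sulfur atom and three carbon atoms. C5 is its saturated ring carbon: it carries the ethoxy group, bound through oxygen, and one hydrogen, and it is drawn as a stereocentre. C1 and C7 carry one hydrogen each, and S9 carries no substituent.

What molecule stands on the product side? It is an open chain, with the ethoxy group on C5 at one end and sulfur on C7 at the other. The stereocentre at C5 is gone.

Which bonds are gone, and which are new? S9-C5 breaks, and that opens the ring. No pair of atoms is newly joined.

Which of the remaining bonds change as drawn? C1-C5 rises to a double bond, and S9-C7 rises to a double bond. C7-C1 drops to a single bond.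

Everything here is at B3LYP-D3(BJ)/def2-SVP in the gas phase, the geometries and harmonic frequencies too; throughout this class one molecule becomes another; the two reaction energies told here are taken between the reactant and the product, each at its lowest located minimum, as the product side's energy less the reactant side's; for the free energies every species is an ideal gas at 1 atm and 298.15 K; the entropy term is minus the temperature times the change of entropy, product side less reactant side, a plus sign for entropy lost.

A correction of -0.3 kcal/mol leads from this step's reaction energy of -16.9 kcal/mol in electronic energy to -17.2 kcal/mol in free energy.

By itself the entropy term is -0.8 kcal/mol: no molecule is gained or lost, so almost none of the free motion becomes vibration, or vibration free motion; beside the entropy term stands +0.5 kcal/mol of zero-point energy and thermal enthalpy.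

Leaving the class aside and counting all 17,607 computed steps in which one molecule becomes another, none larger than 26 non-hydrogen atoms, the corrections have their median at +0.1 kcal/mol; -1.6 kcal/mol to +3.1 kcal/mol holds four in five; for a step whose class is not counted, that gives the rule by the count of molecules: the electronic reaction energy as it stands, margin 3.0 kcal/mol.

For the 106 steps counted in this class alone the correction has a median of -1.0 kcal/mol and spans -1.6 kcal/mol to -0.2 kcal/mol in four cases of five; the step told here stands inside that range.

The class's rule gives a further step's reaction energy in free energy as its electronic reaction energy less 1.0 kcal/mol, and its margin is 0.8 kcal/mol, and at least four in five of the counted corrections lie that near the median; a margin here is on the correction alone, not on the reaction energy's own accuracy; 0.8 kcal/mol on a median correction of 1.0 kcal/mol: more than half: what the class adds for a further step is the direction of the correction more than a number.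

On this step the rule by the count of molecules adds nothing: -16.9 kcal/mol against -17.2 kcal/mol computed, 0.3 kcal/mol apart, inside the count's margin of 3.0 kcal/mol.

Worked with the class's median, -16.9 kcal/mol less 1.0 kcal/mol comes to -17.9 kcal/mol, which lies 0.7 kcal/mol from the computed -17.2 kcal/mol, inside the class's margin of 0.8 kcal/mol; here the rule by the count of molecules comes nearer.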